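`[H]/[N:8]=[CH:10]\C.C[C:7](=[CH2:3])[CH3:9]>>C[C:7]([CH2:3][CH:10](C)[NH2:8])=[CH2:9]` and `O[CH:11]=[O:13].C/[N:14]=[CH:12]\N>>C[N:14]1[C@@H:11](O)[O:13][C@@H:12]1N`: the first reaction and the second reaction, in the order drawn. Notes to myself, working through each one from the structures.

The first reaction takes two small molecules. One is the imine `[H]/[N:8]=[CH:10]\C`. N8 carries one hydrogen and is double-bonded to C10, and C10 carries a hydrogen and a methyl group. The other is the alkene `C[C:7](=[CH2:3])[CH3:9]`. C7 is its central carbon, double-bonded to the methylene end C3 and singly bonded to two methyl groups. One of these methyl groups is C9, and H9 is one of its three hydrogens.

Now the changes. C10-C3 forms, which ties the carbon of the imine to the methylene end of the alkene. C9-H9 breaks and N8-H9 forms: the hydrogen leaves the methyl carbon and ends on nitrogen. The other three changes are in bond order. C7-C3 drops to a single bond, C9-C7 rises to a double bond, and C10-N8 drops to a single bond. Going round, the reacting atoms C3, C7, C9, H9, N8 and C10 form a ring of six atoms at the saddle point. The product `C[C:7]([CH2:3][CH:10](C)[NH2:8])=[CH2:9]` is an open chain: a primary amine, with N8 now bearing two hydrogens, and a carbon-carbon double bond that has moved from one side of C7 to the other. New at the end are the amino group, the carbon chain joined through C3 and C10, and a methylene end at C9 where a methyl group stood. Gone is the carbon-nitrogen double bond.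

The level is ωB97M-V/def2-TZVP on geometries from B3LYP-D3(BJ)/def2-SVP in the gas phase throughout; each barrier is counted from the separated molecules. A frequency calculation at B3LYP-D3(BJ)/def2-SVP gives the zero-point and thermal terms; the temperature is 298.15 K. The first reaction's barrier in kcal/mol: electronic energy 32.0; with zero-point energy 31.2; enthalpy 30.3; free energy (harmonic, 1 atm) 42.9; free energy (low modes after Grimme, 1 M) 41.3.

The second reaction also takes two molecules. Formic acid, `O[CH:11]=[O:13]`, has C11 with one hydrogen, a hydroxyl group and a double bond to O13. The amidine `C/[N:14]=[CH:12]\N` has N14 with a methyl group and a double bond to C12, and C12 carries a hydrogen and an amino group.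

N14-C11 forms and C12-O13 forms. C11-O13 drops to a single bond and C12-N14 drops to a single bond. Nothing breaks outright, and every hydrogen ends on the atom where it began. Each atom of the two double bonds takes a new partner from the other molecule. The reacting atoms N14, C11, O13 and C12 form a ring of four atoms at the saddle point. The product is `C[N:14]1[C@@H:11](O)[O:13][C@@H:12]1N`. It is a four-membered ring of one nitrogen, one oxygen and two carbons. The hydroxyl group stays on C11, the amino group on C12 and the methyl group on N14, and both C11 and C12 are drawn as stereocentres.

The barrier of the second reaction, kind by kind, in kcal/mol: 32.3 (electronic energy), 34.6 (with zero-point energy), 33.4 (enthalpy), 47.3 (free energy, harmonic, 1 atm), 45.5 (free energy, low modes after Grimme, 1 M). Moving the standard state from 1 atm to 1 M lowers both free-energy barriers by 1.9 kcal/mol at 298.15 K (RT ln 24.46): in each reaction two molecules become one saddle point. The low modes' treatment after Grimme moves the first reaction's barrier by +0.3 and the second's by +0.1 kcal/mol in the last step, apart from the standard state.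

Side by side, off the drawings. Both are additions in which a carbon-nitrogen double bond ends as a single bond and two new bonds tie the partners into one product. In the first reaction the partner is a hydrocarbon, the product is a chain, and a carbon-carbon double bond remains, in a new place. In the second reaction the partner is a carboxylic acid, the product is a ring, and both double bonds are used up. The ring of reacting atoms has six members in the first reaction and four in the second. The first reaction has a single heteroatom, one nitrogen; the second reaction has two nitrogens and two oxygens.

On the hydrogen and on the count of molecules, one or more of the bonds that form or break in the first reaction end at a hydrogen atom, in the second reaction none does; both start from two molecules and end as one. For the hydrogen shift with chain-building next to the four-ring closure, the calculation finds that in electronic energy the two barriers lie within 1.0 kcal/mol of each other; in free energy (low modes after Grimme, 1 M) the second reaction's is the higher by 4.2 kcal/mol. Other hydrogen shifts from carbon to nitrogen give a yardstick: -0.8 kcal/mol is the first reaction's zero-point step; the 138 reactions from two molecules, where a hydrogen goes from carbon to nitrogen, have a median of -0.6, with the first tenth at -1.5 and the last at +0.2 kcal/mol: it lies between the two tenths. Ring closures of the acid-and-amidine sort have theirs: among the 346 reactions from two molecules with no hydrogen among the atoms whose bonds form or break, whose changing bonds close a ring of four, the zero-point step has a median of +1.3 and its first and last tenth at +0.5 and +2.3 kcal/mol: the second reaction's, +2.3 kcal/mol, lies just at the last of these two tenths. Back to the pair itself, where zero-point energy shifts the first reaction's barrier by -0.8 and the second reaction's by +2.3 kcal/mol; 3.1 kcal/mol lies between the two steps, and the lower one is the first reaction's. Counting bonds to hydrogen off the drawings gives five in the imine and eight in the alkene, two in the acid and six in the amidine, and C9-H9 is the one that breaks; the first reaction has thirteen modes above 2,500 cm-1 in the two separate molecules and twelve at the saddle point; the second has eight and eight; in both the first count equals the number of bonds to hydrogen atoms. Split between the bonds to hydrogen and everything else, the modes above 2,500 cm-1 move the first reaction's barrier by -4.0 and the second's by +0.2 kcal/mol: the first reaction's part is the lower by 4.2 kcal/mol; all other modes together move the first's by +3.2 and the second's by +2.1 kcal/mol. As in 72 of 100 pairs of this kind, the reaction with a hydrogen among the atoms whose bonds form or break has the lower zero-point step. The modes above 2,500 cm-1 are the stretches of the bonds to hydrogen; in the first reaction the hydrogen whose bond breaks has no such stretch at the saddle point, and that stretch's zero-point energy comes off the barrier.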